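`C[C:6]1=[C:9](c2cccc([N+](=O)[O-])c2)[CH2:8][O:1][S@@:4](=O)[CH2:3]1`

Notes to self on this sultine. C3-S4 and C8-O1 are the two bonds that have to break in `C[C:6]1=[C:9](c2cccc([N+](=O)[O-])c2)[CH2:8][O:1][S@@:4](=O)[CH2:3]1>>C[C:6]([C:9](c1cccc([N+](=O)[O-])c1)=[CH2:8])=[CH2:3].O=[S:4]=[O:1]`. The step drawn here, read from left to right, is a retro-hetero-Diels-Alder loss of sulfur dioxide from a sultine to a diene. Nothing new joins two atoms that start apart, so the bookkeeping here is about breaks and changes of bond order.

Reading the left side: the six-membered ring runs C3, S4, O1, C8, C9, C6 and back to C3. C3 and C8 are methylene carbons, C3 joined to S4 and C6, C8 joined to O1 and C9. C6-C9 is the ring's double bond; C6 carries the methyl group and C9 the nitrophenyl group. S4 also carries a second oxygen, outside the ring, by a double bond. S4 is a stereocentre in the drawing, and sulfur dioxide on the right has none.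

Reading the right side: O1 stays on S4, and those two leave with that second oxygen as sulfur dioxide. C3, C6, C9 and C8 remain a chain of four carbons, with C3 and C8 as its methylene ends. The left side is one molecule and the right side two, so the ring has to come apart at two places: S4 from C3, and O1 from C8. As drawn, C3-C6 rises to a double bond, C9-C8 rises to a double bond, O1-S4 rises to a double bond, and C6-C9 drops to a single bond. The nitro group and the methyl group on C6 take no part in the drawn changes.

Now the path, and with it the conventions. What follows is electronic energy at B3LYP-D3(BJ)/def2-SVP in the gas phase wherever nothing else is named, with each barrier counted from the minimum at the reactant end of the path. Also, by bond order is meant the Wiberg bond order in the IAO basis, by charge the IAO charge.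

Take the two breaking bonds, C3-S4 and C8-O1: 3% into the stretch of the path in which the bonds change, the electronic energy at B3LYP-D3(BJ)/def2-SVP in the gas phase stands at 4.3 kcal/mol above the minimum at the reactant end of the path; C3-S4 is 2.03 Å long (bond order 0.73), C8-O1 is 1.46 Å long (0.90).

Where does the transition state lie? The transition state comes at 40% of the stretch of the path in which the bonds change. How high does it stand? The step has a barrier in electronic energy above the minimum at the reactant end of the path at B3LYP-D3(BJ)/def2-SVP in the gas phase that comes to 19.2 kcal/mol. Beside it stands a barrier in electronic energy above the minimum at the reactant end of the path at ωB97M-V/def2-TZVP//B3LYP-D3(BJ)/def2-SVP in the gas phase that comes to 24.7 kcal/mol.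

How far have C3-S4 and C8-O1 changed at the transition state? The two breaking bonds have made 55% of their change in bond order at the transition state, on average: by that measure (under 40% early, over 60% late) it is central; where it lies on the way, in per cent of the stretch, is another measure. The path runs in one stage.

Look again at C3-S4 and C8-O1 on the other side of the saddle point: 98% into the stretch of the path in which the bonds change, the electronic energy at B3LYP-D3(BJ)/def2-SVP in the gas phase stands at 10.1 kcal/mol above the minimum at the reactant end of the path; C3-S4 is 2.79 Å long (bond order 0.10), C8-O1 is 2.69 Å long (0.04).

At 98% of that stretch the path is not yet at its end: the energy there lies 3.5 kcal/mol above the minimum at the product end of the path. Overall the reaction carries a 6.6 kcal/mol reaction energy in electronic energy between the minima at the two ends of the path at B3LYP-D3(BJ)/def2-SVP in the gas phase. The transition state computed for this step is the exo one; the endo one lies lower in energy.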